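`c1cc(cc(-c2c(/C=C/[CH2:2][CH:7]3[CH2:4][CH2:6][NH:8][CH2:1][CH2:5]3)cccc2)c1)Cl`

I start with the rings. A chlorobenzene ring is joined by a single bond to a second benzene ring, with the chlorine meta to that bond. On the carbon next to that bond, the second benzene ring carries an alkene. The alkene leads to C2, and C2 is bonded to C7 of a piperidine ring.

`c1cc(cc(-c2c(/C=C/[CH2:2][CH:7]3[CH2:4][CH2:6][NH:8][CH2:1][CH2:5]3)cccc2)c1)Cl`

I read the moving part as the piperidine ring itself, C5-C1-N8-C6-C4-C7. No bond forms or breaks: this is a piperidine ring leaving its chair. The chair is the one in which H8 on N8 is axial and C2 on C7 is equatorial. Both energies and geometries are those of OrbMol v2 (a neural network potential).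

The forecaster treated the ring as a saturated carbocycle with minor changes from the nitrogen, and took the torsional strain of forcing ring bonds through near-eclipsed arrangements as the source of the barrier. Swapping a ring carbon for N8 seemed to trim the values a little, as the bonds to nitrogen carried fewer eclipsing partners and their torsions were softer. The forecaster also judged H8 axial to be the slightly less favoured orientation at nitrogen, which lifted the starting point a little, and supposed that N8 could adjust its pyramid along the way for extra relief. The substituent at C7 was taken to stay pseudo-equatorial in the twist-boat at little cost, with its chain free to turn through C2 away from the ring hydrogens. The alkene and the chlorinated biaryl seemed too remote to matter, and no hydrogen bond lay within reach of H8. From all this the forecaster settled on a barrier just under that of the all-carbon ring, with the twist-boat well below the top of that barrier.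

The potential was fitted to ωB97M-V/def2-TZVPD. The two minima are a chair and a twist-boat. This is the first leg of a ring inversion; the way on to the other chair was not computed. The ring's puckering amplitude moves from 0.55 Å through 0.59 Å at the saddle to 0.80 Å. The sum of the three bond angles at N8 reads 346° in the transition structure, against about 330° in the chair and about 335° in the twist-boat. Now I turn to the energies. Barriers count from the starting form, as gas-phase electronic energy. The computation finds an 11.3 kcal/mol barrier. One starting conformer underlies the barrier. The guess of 9.8 kcal/mol for the barrier was 1.5 kcal/mol too low. The second minimum sits 6.4 kcal/mol above the first. I also find a return barrier of 4.9 kcal/mol. The forecast of 5.0 kcal/mol for the end minus the start turned out 1.4 kcal/mol too low.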